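Look at what sits on the reacting atoms in `C[N:3]=[N+:2]=[N-:6].C[C:5]#[C:8]c1ccccc1Cl>>C[n:3]1[n:2][n:6][c:8](-c2ccccc2Cl)[c:5]1C`. N3 carries a methyl group, N6 is the bare end of the azide, and N2 stands between them. On the alkyne, C5 carries a methyl group, while C8 carries a chlorophenyl ring with its chlorine next to the point of attachment. The step drawn here, read from left to right, is a 1,3-dipolar cycloaddition of an azide to an alkyne. Which bonds must form? N3-C5 and N6-C8 form, and they close a ring of five atoms in the product.

What would you expect for the barrier from the structures alone? The forecaster reasoned that the azide would have to bend from its linear shape. It reasoned that both partners would lose pi bonding early on. The forecaster expected the methyl group on C5 to hamper the approach of N3. It thought the aryl group would narrow the frontier gap a little. The forecaster judged that the chlorine would also obstruct the forming N6-C8 bond. And the reaction energy? The forecaster reasoned that two pi bonds would be traded for two sigma bonds as a new ring formed. It expected the adjacent methyl groups and the twisted aryl ring to temper that gain slightly.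

Now to the calculation. Energies are given in electronic energy at ωB97M-V/def2-TZVP//B3LYP-D3(BJ)/def2-SVP in the gas phase and a barrier is counted from the separated molecules, unless something else is named. How high is the climb? The saddle point stands at a 21.2 kcal/mol barrier above the separated molecules, in electronic energy at ωB97M-V/def2-TZVP//B3LYP-D3(BJ)/def2-SVP in the gas phase. The blind forecast of 26.0 kcal/mol for the barrier in electronic energy above the separated molecules at ωB97M-V/def2-TZVP//B3LYP-D3(BJ)/def2-SVP in the gas phase turned out 4.8 kcal/mol too high.

Is that the only number you can call the barrier? Next comes a 21.9 kcal/mol barrier above the separated molecules, in electronic energy with zero-point energy at ωB97M-V/def2-TZVP//B3LYP-D3(BJ)/def2-SVP in the gas phase. Going from electronic energy to electronic energy with zero-point energy at B3LYP-D3(BJ)/def2-SVP in the gas phase moves the barrier, counted from the separated molecules, by 0.7 kcal/mol: the two values count as about the same. The enthalpy of activation is the heat content of the transition state minus that of the separated molecules, with vibrational and thermal energy counted in. The calculation places here a 21.4 kcal/mol barrier above the separated molecules, in enthalpy at ωB97M-V/def2-TZVP//B3LYP-D3(BJ)/def2-SVP in the gas phase.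

What about free energy? The ladder continues with a 34.8 kcal/mol barrier above the separated molecules, in free energy (harmonic, 1 atm) at ωB97M-V/def2-TZVP//B3LYP-D3(BJ)/def2-SVP in the gas phase. Going from electronic energy to free energy (harmonic, 1 atm) at B3LYP-D3(BJ)/def2-SVP in the gas phase raises the barrier, counted from the separated molecules, by 13.6 kcal/mol. Treating the low modes differently yields a 35.2 kcal/mol barrier above the separated molecules, in free energy (low modes after Grimme, 1 atm) at ωB97M-V/def2-TZVP//B3LYP-D3(BJ)/def2-SVP in the gas phase. And the standard state? The harmonic treatment then stands at a 32.9 kcal/mol barrier above the separated molecules, in free energy (harmonic, 1 M) at ωB97M-V/def2-TZVP//B3LYP-D3(BJ)/def2-SVP in the gas phase. With both changes you arrive at a 33.3 kcal/mol barrier above the separated molecules, in free energy (low modes after Grimme, 1 M) at ωB97M-V/def2-TZVP//B3LYP-D3(BJ)/def2-SVP in the gas phase.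

Where does the step lead? The path ends with a reaction energy that comes to -69.3 kcal/mol between the minima at the two ends of the path, in electronic energy at ωB97M-V/def2-TZVP//B3LYP-D3(BJ)/def2-SVP in the gas phase. The geometry level has a reaction energy that comes to -65.5 kcal/mol between the minima at the two ends of the path, in electronic energy at B3LYP-D3(BJ)/def2-SVP in the gas phase. The two sides also show a reaction energy that comes to -74.4 kcal/mol between the separate, relaxed molecules of the two sides, in electronic energy at ωB97M-V/def2-TZVP//B3LYP-D3(BJ)/def2-SVP in the gas phase. The blind forecast of -60.0 kcal/mol for the reaction energy in electronic energy between the separate, relaxed molecules of the two sides at ωB97M-V/def2-TZVP//B3LYP-D3(BJ)/def2-SVP in the gas phase turned out 14.4 kcal/mol too high.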